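Two bonds have to break in `C[C@@H:2]1[CH:6]=[C:4](F)[CH2:7][C:8](=O)[O:1]1`: C7-C8 and C2-O1. What else has to change? No pair of atoms that stands apart in the reactant ends up bonded, and the remaining work lies in the bond orders. C7-C4 rises to a double bond, C6-C2 rises to a double bond, O1-C8 rises to a double bond, and C4-C6 drops to a single bond. Both broken bonds belong to the six-membered ring, and cutting them leaves two molecules: the diene `[CH2:7]=[C:4](F)/[CH:6]=[CH:2]\C`, with the fluorine on C4 and the methyl group on C2, and `O=C=O`. As drawn, from left to right, this step is a retro-hetero-Diels-Alder loss of carbon dioxide from a 3,6-dihydro-2-pyranone to a diene.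

What does a barrier for this change mean to a sceptic? It is a barrier at some level, and so the level has to be named. The saddle point and the minima on both sides were optimised at B3LYP-D3(BJ)/def2-SVP, and each other level here is a single point on those geometries. How far does the barrier differ from level to level, with the geometries left as they are? In which direction does each change of level act, and what becomes of the reaction energy? Unless something else is named, an energy here is an electronic energy at B3LYP-D3(BJ)/def2-SVP in the gas phase, and a barrier is counted from the reactant at its lowest located minimum.

Three further levels have to be questioned in turn. In electronic energy in the gas phase, the change from B3LYP-D3(BJ)/def2-SVP to PBE0-D3(BJ)/def2-TZVP//B3LYP-D3(BJ)/def2-SVP raises the barrier, counted from the reactant at its lowest located minimum, by 3.3 kcal/mol. Can one single point speak for the others? Each has to be asked on its own account. In electronic energy in the gas phase, the change from B3LYP-D3(BJ)/def2-SVP to ωB97M-V/def2-TZVP//B3LYP-D3(BJ)/def2-SVP raises the barrier, counted from the reactant at its lowest located minimum, by 6.0 kcal/mol. One more single point remains to be checked. In electronic energy in the gas phase, the change from B3LYP-D3(BJ)/def2-SVP to ωB97X-D/def2-TZVP//B3LYP-D3(BJ)/def2-SVP raises the barrier, counted from the reactant at its lowest located minimum, by 4.8 kcal/mol.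

A shift is only a difference, and the careful reader also wants the heights themselves. The barrier in electronic energy above the reactant at its lowest located minimum in the gas phase, always with the saddle point and the minima on both sides as optimised at B3LYP-D3(BJ)/def2-SVP, comes to 39.5 kcal/mol at B3LYP-D3(BJ)/def2-SVP, 42.8 kcal/mol at PBE0-D3(BJ)/def2-TZVP, 45.6 kcal/mol at ωB97M-V/def2-TZVP and 44.3 kcal/mol at ωB97X-D/def2-TZVP.

Now the two ends of the step, with the saddle point out of the question: how far apart do the separate molecules lie at each level? The geometry's own level has a reaction energy of 2.5 kcal/mol in electronic energy between the separate, relaxed molecules of the two sides at B3LYP-D3(BJ)/def2-SVP in the gas phase. The first of the single points brings a reaction energy of 5.7 kcal/mol in electronic energy between the separate, relaxed molecules of the two sides at PBE0-D3(BJ)/def2-TZVP//B3LYP-D3(BJ)/def2-SVP in the gas phase. Next comes a reaction energy of 3.5 kcal/mol in electronic energy between the separate, relaxed molecules of the two sides at ωB97M-V/def2-TZVP//B3LYP-D3(BJ)/def2-SVP in the gas phase. The last level in the line gives a reaction energy of 1.6 kcal/mol in electronic energy between the separate, relaxed molecules of the two sides at ωB97X-D/def2-TZVP//B3LYP-D3(BJ)/def2-SVP in the gas phase.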